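On the alkene `C[C:6]([N+](=O)[O-])=[CH2:3]`, C6 carries a nitro group and a methyl group, while C3 is a methylene end. In the nitrile ylide `[CH:2]#[N+:5][CH2-:8]`, N5 stands between C2, which bears one hydrogen, and C8, which bears two; N5 carries the formal positive charge and C8 the formal negative charge. The product drawn is `C[C@:6]1([N+](=O)[O-])[CH:2]=[N:5][CH2:8][CH2:3]1`. The step drawn here, read from left to right, is a 1,3-dipolar cycloaddition of a nitrile ylide to an alkene. Two bonds are new on the product side: C2-C6 forms at the carbon bearing the nitro group, and C8-C3 forms at the methylene end. C6-C3 drops to a single bond. No bond breaks in the drawing. The triple bond between C2 and N5 of the ylide appears in the product as a double bond, and the formal charges are gone from N5 and C8. The product is a five-membered ring of C2, N5, C8, C3 and C6, and C6 is drawn as a stereocentre of one configuration. Each reaction energy is taken between the separate, relaxed molecules of the two sides; both levels are run on one set of geometries, from B3LYP-D3(BJ)/def2-SVP; the energies are electronic, in the gas phase. This step's reaction energy reads -69.9 kcal/mol at B3LYP-D3(BJ)/def2-SVP and -64.7 kcal/mol at B3LYP-D3(BJ)/def2-TZVP: a shift of +5.2 kcal/mol. For this class (262 counted steps), the median shift is +4.9 kcal/mol and eight of ten fall between +4.1 kcal/mol and +5.8 kcal/mol; this step, one of those counted, lies inside that span. As to a further step of the class, the estimate of the reaction energy at B3LYP-D3(BJ)/def2-TZVP is the value at B3LYP-D3(BJ)/def2-SVP plus 4.9 kcal/mol, give or take 0.9 kcal/mol, as far as that span reaches from the median; that margin is on the change of level alone. For this step the rule yields -69.9 kcal/mol plus 4.9 kcal/mol, that is -65.0 kcal/mol, against -64.7 kcal/mol at B3LYP-D3(BJ)/def2-TZVP, 0.3 kcal/mol away, inside the margin. This step's reaction energy is better taken from ωB97M-V/def2-TZVP, which on the same geometries gives -75.9 kcal/mol.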